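The bonds to make in `CC(=O)[N-:2][N+:9](C)=[CH2:8].CC(=O)N[CH:3]=[CH2:7]>>CC(=O)N[C@H:3]1[N:2](C(C)=O)[N:9](C)[CH2:8][CH2:7]1` are C8-C7 and N2-C3; the bonds to take down are C8-N9 and C7-C3, and each of those drops to a single bond. Nothing breaks outright, note for later: both stay in the product as single bonds, so two bonds form and the old links all survive.

Now the partners, one at a time. In `[CH2:8]=[N+:9](C)[N-:2]C(C)=O` the reacting part is a chain of three atoms: C8 is a methylene end, double-bonded to N9; N9 carries a methyl group and the formal plus charge; N2 is joined to N9, carries the formal minus charge and bears an acetyl group. In `[CH2:7]=[CH:3]NC(C)=O` the reacting part is the double bond between C3 and C7: C7 is the methylene end, and C3 bears the acetamide nitrogen.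

Which end goes to which? The product `CC(=O)N[C@@H:3]1[CH2:7][CH2:8][N:9](C)[N:2]1C(C)=O` settles that from the drawing: the two methylene ends are linked, C8 to C7, and N2 sits on C3, the carbon that keeps the acetamide group. Walk round the ring: C3, N2, N9, C8, C7, back to C3. That makes a five-membered ring, three atoms from one partner and two from the other. Both formal charges are gone in the product: N9 is a neutral nitrogen with its methyl group, bonded to N2 and C8, and N2 is a neutral amide nitrogen with its acetyl group. C3 is a stereocentre, drawn with one configuration. The acetyl groups and the methyl group on N9 are bystanders: none of their bonds is on my list.

C8-C7 and N2-C3 form in the same step, through a transition state of exo shape. How high is that barrier?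

No structure was relaxed in a solvent: each number there rests on single points at the gas-phase geometries and is set against the gas phase; energies are electronic, at B3LYP-D3(BJ)/def2-SVP, the barrier counted from the complex of the two partners; 0.5 kcal/mol or less counts as about the same. The calculation gives the exo transition state a barrier of 4.9 kcal/mol in the gas phase. With the conductor-like model, acetonitrile raises the barrier by 1.8 kcal/mol; toluene raises it by 1.0 kcal/mol. With SMD, acetonitrile raises the barrier by 1.8 kcal/mol; toluene raises it by 0.7 kcal/mol. Which of the two continuum models is used, the conductor-like one or SMD, moves the barrier by no more than 0.5 kcal/mol for either solvent. Charges are IAO charges. The labelled atoms as drawn are N2, N9 and C8 on one partner and C3 and C7 on the other; C8-C7 and N2-C3 form at them, and C8-N9 and C7-C3 each drop to a single bond. Signs aside, the labelled atoms bear 0.19 e less charge at the transition state than at the reactant end of the path. In every 100 steps computed alike whose labelled atoms bear over 0.10 e less charge, signs aside, at the transition state, acetonitrile in the conductor-like model lowers the barrier in 31, raises it in 32 and leaves it about the same in 37: this step belongs to the 32 with the higher barrier; in SMD acetonitrile raises this step's barrier.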